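Let us start with what is drawn. The diene `[CH2:7]=[CH:6][C:1](=[CH2:2])C` carries a methyl group on C1, and its two ends are the methylene carbons C2 and C7. The other molecule, `[CH2:3]=[C:8]1CCOC1=O`, is a lactone with a ring of five atoms. Its carbon C8 sits next to the carbonyl group and bears the exocyclic methylene C3. C7-C8 forms and C2-C3 forms, so C8 ends up as a spiro carbon shared by the lactone and a new cyclohexene, `CC1=CC[C@@]2(CCOC2=O)CC1`. At the endo transition state the reacting atoms make a ring of six atoms.

What would we say before seeing any energy? The forecaster reasoned that a single ester conjugation activates the alkene only mildly. It reasoned that the quaternary carbon to be made at C8 would add to the cost. The barrier was therefore expected to lie above those of the most activated cases, and it was expected to lie below that of an unactivated alkene. For the reaction energy, the forecaster argued that two pi bonds become two sigma bonds. The spiro centre and the lost conjugation with the carbonyl group were expected to take a little back, and the forecaster thought that the step would still run strongly toward the product.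

Now we need a convention: energies are given in electronic energy at ωB97M-V/def2-TZVP//B3LYP-D3(BJ)/def2-SVP in the gas phase, unless something else is named, and a barrier is counted from the separated molecules. For this saddle point we write down a barrier in electronic energy above the separated molecules at ωB97M-V/def2-TZVP//B3LYP-D3(BJ)/def2-SVP in the gas phase that comes to 17.9 kcal/mol. The blind forecast of 18.0 kcal/mol for the barrier in electronic energy above the separated molecules at ωB97M-V/def2-TZVP//B3LYP-D3(BJ)/def2-SVP in the gas phase came out 0.1 kcal/mol too high, which counts as a hit. On the product side, the blind forecast of -40.0 kcal/mol for the reaction energy in electronic energy between the separate, relaxed molecules of the two sides at ωB97M-V/def2-TZVP//B3LYP-D3(BJ)/def2-SVP in the gas phase came out 8.2 kcal/mol too high.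

That barrier is one of several we may quote for the same saddle point, and we walk through the kinds in turn. With the vibrations at rest included, going from electronic energy to electronic energy with zero-point energy at B3LYP-D3(BJ)/def2-SVP in the gas phase raises the barrier, counted from the separated molecules, by 1.5 kcal/mol. Next, going from electronic energy to enthalpy at B3LYP-D3(BJ)/def2-SVP in the gas phase moves the barrier, counted from the separated molecules, by 0.8 kcal/mol, which counts as about the same. The step after that is the one to watch: going from electronic energy to free energy (harmonic, 1 atm) at B3LYP-D3(BJ)/def2-SVP in the gas phase raises the barrier, counted from the separated molecules, by 14.7 kcal/mol. The standard state is the concentration or pressure at which every species is taken to be present. Changing it here, we get a barrier in free energy (harmonic, 1 M) above the separated molecules at ωB97M-V/def2-TZVP//B3LYP-D3(BJ)/def2-SVP in the gas phase that comes to 30.6 kcal/mol. Finally we treat the low modes differently, and the board shows a barrier in free energy (low modes after Grimme, 1 atm) above the separated molecules at ωB97M-V/def2-TZVP//B3LYP-D3(BJ)/def2-SVP in the gas phase that comes to 32.9 kcal/mol.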